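Good morning, everyone. Start with what you can read off the drawing, with no calculation in hand: `CC[C:1]#[N+:3][CH2-:9].C[C:4]#[C:8]CC#N>>CC[C:1]1=[N:3][CH2:9][C:4](C)=[C:8]1CC#N`. Take the left partner. C1 carries an ethyl group and is joined to N3 by a triple bond; N3 carries the formal positive charge, and C9 is a methylene end with the formal negative charge. You have three atoms in a row, C1, N3 and C9, with the ethyl group at one end and two hydrogens at the other. Now take the right partner. C4 and C8 are the two carbons of its triple bond. C4 carries a methyl group. C8 carries a methylene group, and that methylene group in turn carries the cyano group.

As drawn, from left to right, this step is a 1,3-dipolar cycloaddition of a nitrile ylide to an alkyne.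

Now read across the arrow. Two bonds form, C1-C8 and C9-C4. Each of them joins one end of the three-atom row to one carbon of the alkyne: the carbon with the ethyl group meets the carbon with the side chain, and the methylene end meets the carbon with the methyl group. C8-C4 is drawn triple on the left and double on the right, and so is C1-N3. The product as drawn is neutral, with a five-membered ring that holds one nitrogen atom. The ethyl group, the methyl group and the side chain with its cyano group all stay on the atoms that carried them on the left.

You now know which atoms to watch, and we can turn to the calculation. What follows is electronic energy at B3LYP-D3(BJ)/def2-SVP in the gas phase, with each barrier counted from the complex of the two partners, wherever nothing else is named. Charges are IAO charges and bond orders are Wiberg bond orders in the IAO basis. The path has a single stage.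

Where on that path does the transition state lie? The transition state lies at 28% of the stretch of the path in which the bonds change. And how high is the barrier? The calculation gives an 11.7 kcal/mol barrier in electronic energy above the complex of the two partners at B3LYP-D3(BJ)/def2-SVP in the gas phase. Beside it stands a 12.8 kcal/mol barrier in electronic energy above the complex of the two partners at ωB97M-V/def2-TZVP//B3LYP-D3(BJ)/def2-SVP in the gas phase. How far have the two forming bonds come at the transition state? At the transition state the two forming bonds stand, on average, at 20% of their change in bond order; under 40% counts as early and over 60% as late, so it is early; the per cent of the stretch measures something else, the place on the way.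

Now keep your eye on C1 and C8, and on C9 and C4. Once 51% of the stretch of the path in which the bonds change lies behind, the electronic energy at B3LYP-D3(BJ)/def2-SVP in the gas phase has come to 2.6 kcal/mol above the complex of the two partners; C1-C8 measures 2.24 Å (bond order 0.48), C9-C4 measures 2.13 Å (0.53). Stay with the same four atoms, C1, C8, C9 and C4. Once 98% of that stretch lies behind, the energy has come to -63.7 kcal/mol; C1-C8 measures 1.68 Å (bond order 0.97), C9-C4 measures 1.53 Å (0.99). The path goes on beyond the point at 98% of that stretch: the energy there is still 22.9 kcal/mol above the minimum at the product end of the path. The path as a whole has a reaction energy that comes to -86.6 kcal/mol in electronic energy between the minima at the two ends of the path at B3LYP-D3(BJ)/def2-SVP in the gas phase.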